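Drawn as `c1(Cl)ccc(/C=C/C(=O)c2[c:1](cco2)[O-:3])c(c1)Cl.[CH3:2][Br:7]>>O=C(c1occ[c:1]1[O:3][CH3:2])/C=C/c1ccc(cc1Cl)Cl.[Br-:7]`, the substrate carries its formal negative charge on O3, which sits on the ring carbon C1. The ring is five-membered and contains one oxygen atom. The ring carbon next to C1 bears a ketone group, and beyond the carbonyl carbon a carbon-carbon double bond links to a dichlorophenyl ring. In the bromomethane, C2 carries three hydrogens and Br7. Comparing the two sides, O3-C2 forms and C2-Br7 breaks; in the products the negative charge stands on Br7 as bromide. The step is a substitution of halide by an aryloxide.

How high is the barrier of this step, and how many correct numbers can be quoted for one saddle point? What does the kind of energy change, and what does the choice of zero change? The neural network potential OrbMol v2 produced both energies and geometries. In what follows, the zero is the separate molecules, in gas-phase electronic energy, except where stated. This step has a barrier of 5.0 kcal/mol in electronic energy above the separate molecules. The path was followed from a single starting conformer.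

What happens when the bare electronic energy gives way to free energy? In the treatment of low modes after Grimme, the entropy of each vibration lies between that of a harmonic oscillator and that of a free rotor, the softer vibrations standing closer to the rotor, while zero-point energy and enthalpy stay harmonic. Free energy (298 K and 1 atm, Grimme's treatment of low modes) in place of electronic energy raises the barrier measured from the separated molecules by 12.1 kcal/mol. This gives the step a barrier of 17.1 kcal/mol in free energy above the isolated molecules.

From where is the barrier counted? For two partners the count has two possible zeros. The saddle point also stands at a barrier of 16.5 kcal/mol in electronic energy above the partners' complex. The electronic barrier is 11.5 kcal/mol higher from the complex of the two partners than from the separate molecules. The free-energy counterpart of that count is a barrier of 17.5 kcal/mol in free energy above the complex of the two partners. The potential mimics ωB97M-V in def2-TZVPD.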